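The groups at the reacting atoms can be read straight off the drawing: `CC(=O)N[CH2:4][CH2:8][S@@:7](C)=[O:5]>>CC(=O)N[CH:4]=[CH2:8].C[S:7][OH:5]`. As drawn, from left to right, this step is a sulfoxide syn elimination.

The reactant has an amide at one end of a two-carbon chain and a sulfoxide at the other. An acetyl group sits on the amide nitrogen, which keeps its own hydrogen and is bonded to C4. C4 is a methylene carbon: it bears the nitrogen, C8 and two hydrogens, one of them named H4. C8 is also a methylene carbon, bonded to C4 and to S7. S7 bears C8, a methyl group and O5, and the drawing gives it a defined configuration. O5 is bonded to S7 alone. The acetyl group and the methyl group on S7 carry no labels, and their bonds stay as drawn.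

Five named atoms take part: H4, C4, C8, S7 and O5. Two bonds break, H4-C4 and C8-S7. One bond forms, H4-O5. C4-C8 rises to a double bond, and S7-O5 drops to a single bond. The chain loses its link to sulfur, so the reactant gives two separate molecules. One is `[CH2:8]=[CH:4]NC(C)=O`, where the amide nitrogen now stands on a carbon-carbon double bond, with one hydrogen on C4 and two on C8. The other is `C[S:7][OH:5]`, where S7 bears the methyl group and O5, and O5 bears the former H4.

Barriers from the reactant at its lowest located minimum, in electronic energy, in the gas phase, on geometries optimised at B3LYP-D3(BJ)/def2-SVP. This step's barrier is 38.1 kcal/mol at M06-2X/def2-TZVP and 39.9 kcal/mol at ωB97M-V/def2-TZVP: it moves by +1.8 kcal/mol. For that change the class's median is +1.6 kcal/mol over 60 steps computed alike; eight of ten lie between +1.2 kcal/mol and +1.8 kcal/mol; this step lies at the upper edge of that span. Add the class's median to a barrier at M06-2X/def2-TZVP: in eight of ten or more of these steps the sum lay within 0.4 kcal/mol of the barrier at ωB97M-V/def2-TZVP; on a next step of the class allow for as much. For this step the sum is 39.7 kcal/mol and the barrier at ωB97M-V/def2-TZVP 39.9 kcal/mol: 0.2 kcal/mol apart, within the allowance; taken as it is, the barrier at M06-2X/def2-TZVP misses that at ωB97M-V/def2-TZVP by 1.8 kcal/mol; this step is itself among the 60 steps counted.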